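I start with the drawn step: `CCOc1c(Cl)cc(N2CCCCC2)[c:8]c1N(C[CH:9]=[CH2:1])C(=O)c1cc(C)c(OCCN)c(C)c1>>CCOc1c(Cl)cc(N2CCCCC2)[c:8]2c1N(C(=O)c1cc(C)c(OCCN)c(C)c1)C[C@H:9]2[CH2:1]`. C9-C8 has to form. That is the one new bond, and the drawn structures show no bond breaking. C1-C9 becomes a single bond. This is a five-membered ring closure by an aryl radical onto an allyl group.

Now the neighbours. C8 is the radical carbon of the benzene ring. On one side it has the carbon bearing the piperidine nitrogen. On the other side it has the carbon bearing the amide nitrogen. That amide nitrogen also carries the allyl group, through the methylene next to C9. C1 is the terminal methylene of the allyl group. In the product, C9 carries C1 as a methylene radical, and C8 and C9 are both ring atoms.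

I have two questions for the transition state. How close are C8 and C9 there? How far has C1-C9 stretched there? I need the reactant for comparison. The reactant has C1-C9 of length 1.32 Å at the reactant end. The transition state has C9-C8 at 2.27 Å in the transition state and a C1-C9 distance of 1.35 Å in the transition structure. The product has C9-C8 at 1.53 Å in the path's last minimum and a C1-C9 distance of 1.48 Å at the path's product end.

Next comes the energy. How large is the barrier? The source of both energies and geometries is OrbMol v2, which is a neural network potential. Here, values are gas-phase electronic energy, measured from the path's first minimum. The computation shows a barrier that comes to 4.0 kcal/mol. And where does the step come out? It closes with a -29.7 kcal/mol reaction energy between the path's two minima. The path began from one initial conformer. The potential imitates ωB97M-V/def2-TZVPD.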